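Look at this step with me, class: `CC(C)[C@@:9]([C:5](C)=[O:7])([O-:6])[CH:2](C)C>>CC(C)[C:9]([C@:5](C)([O-:7])[CH:2](C)C)=[O:6]`. One bond has to be made, C2-C5, and one has to be broken, C9-C2. What is C2? It is the branching carbon of an isopropyl group, and on the left you find it attached to C9. That carbon also carries the alkoxide oxygen O6, a second isopropyl group and C5. C5 is the carbonyl carbon of an acetyl group, with O7 as its oxygen and a methyl group as its other neighbour. Now read the right-hand side. C2 is attached to C5, O7 carries the negative charge, and O6 is the carbonyl oxygen on C9. So O6-C9 gains double-bond character and C5-O7 drops to a single bond. Each side bears one negative charge. On the left C9 is not a stereocentre, despite its stereo mark, since only the labels tell its two isopropyl groups apart; the stereocentre drawn on the right is C5. The step drawn here, read from left to right, is an alpha-ketol rearrangement of an alkoxide, a carbon group passing from the carbinol carbon to the carbonyl carbon.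

You need two conventions for what comes next. The level is B3LYP-D3(BJ)/ma-def2-SVP (with p functions on hydrogen) in a conductor-like polarizable continuum model of water and the energies are given in electronic energy, unless something else is named; a barrier is counted from the minimum at the reactant end of the path; the geometries were optimised in that medium too. Also, the bond orders are of Wiberg's kind, in the IAO basis. The path runs in one stage.

Let us walk along that path from the reactant end. Keep your eyes on C2, the travelling carbon, and on its two partners, C9 and C5. 24% into the stretch of the path in which the bonds change, the electronic energy at B3LYP-D3(BJ)/ma-def2-SVP (with p functions on hydrogen) in a conductor-like polarizable continuum model of water stands at 14.0 kcal/mol above the minimum at the reactant end of the path; C2-C5 is 2.40 Å long (bond order 0.14), C9-C2 is 1.99 Å long (0.57).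

Where does the transition state lie? The transition state lies at 43% of the stretch of the path in which the bonds change. By bond order, how far have the two bonds come at that point? The two forming and breaking bonds have made 46% of their change in bond order at the transition state, on average: by that measure (under 40% early, over 60% late) it is central; where it lies on the way, in per cent of the stretch, is another measure. And how high is the barrier? The calculation gives a barrier in electronic energy above the minimum at the reactant end of the path at B3LYP-D3(BJ)/ma-def2-SVP (with p functions on hydrogen) in a conductor-like polarizable continuum model of water that comes to 15.9 kcal/mol. Right beside it stands a barrier in electronic energy above the minimum at the reactant end of the path at ωB97M-V/def2-TZVP//B3LYP-D3(BJ)/ma-def2-SVP (with p functions on hydrogen) in a conductor-like polarizable continuum model of water that comes to 21.6 kcal/mol.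

Now, do C9-C2 and C2-C5 change together or one after the other? Along the path C9-C2 changes before C2-C5. Where does each of them reach half of its change? C9-C2 reaches half of its change at 33% of the stretch of the path in which the bonds change, and C2-C5 reaches half of its change at 59% of that stretch.

Go back to C2 now, and check its distances to C5 and C9 once more. 99% into the stretch of the path in which the bonds change, the electronic energy at B3LYP-D3(BJ)/ma-def2-SVP (with p functions on hydrogen) in a conductor-like polarizable continuum model of water stands at 2.5 kcal/mol above the minimum at the reactant end of the path; C2-C5 is 1.62 Å long (bond order 0.87), C9-C2 is 2.36 Å long (0.04). At 99% of that stretch the path is not yet at its end: the energy there lies 5.7 kcal/mol above the minimum at the product end of the path. For the step as drawn, the calculation finds a reaction energy of -3.2 kcal/mol in electronic energy between the minima at the two ends of the path at B3LYP-D3(BJ)/ma-def2-SVP (with p functions on hydrogen) in a conductor-like polarizable continuum model of water.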